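`N#CC[N:1]=[N+:4]=[N-:5].CO[C:3](C)=[CH2:9]`

The two reactions differ in one group on C3 of the alkene: a methoxy group in `[CH2:9]=[C:3](C)OC`, a methyl group in `[CH2:9]=[C:3](C)C`. Everything else is shared. The other partner in both is the azide `N#CC[N:1]=[N+:4]=[N-:5]`. In each reaction two bonds form, N1-C9 and N5-C3, and a five-membered ring closes through N1, N4, N5, C3 and C9, while C9-C3 and N1-N4 each drop to a single bond.

Where does the changed group sit relative to these bonds? C3 is itself a reacting atom: it gains the bond to N5 and carries the group throughout. C9, the methylene end, bears neither group and gains the bond to N1.

That leaves several questions open. How high is the barrier in each member? How long is each new bond at the transition state, and how evenly do the two come in? Where does the step end, and what charge sits on the reacting atoms?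

How high, then? As a convention for the energies, unless something else is named, an energy here is an electronic energy at ωB97M-V/def2-TZVP on geometries from B3LYP-D3(BJ)/def2-SVP in the gas phase, and a barrier is counted from the separated molecules. In the calculation, going from the methyl member to the methoxy member raises the barrier in electronic energy above the separated molecules at ωB97M-V/def2-TZVP//B3LYP-D3(BJ)/def2-SVP in the gas phase by 6.0 kcal/mol, from 19.4 kcal/mol to 25.4 kcal/mol.

The transition state of each member comes next. For what is said about it here, by bond order is meant the Wiberg bond order in the IAO basis, by charge the IAO charge, at B3LYP-D3(BJ)/def2-SVP. On how far the step has run, the transition state is early in both members.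

The group stands on C3. The bond to ask about now is N5-C3, which closes on that carbon. How long is it in each member? N5-C3 at the transition state of the methoxy member, 2.24 Å, is longer than that bond at the transition state of the methyl member, 2.18 Å.

Then comes the bond at the methylene end. How long is N1-C9 in each member? N1-C9 at the transition state of the methoxy member, 2.15 Å, is shorter than that bond at the transition state of the methyl member, 2.19 Å.

How evenly do the two new bonds come in within one member? N1-C9 at the transition state of the methoxy member, 2.15 Å, is shorter than N5-C3, 2.24 Å, and N1-C9 and N5-C3 are about equally far along at the transition state of the methoxy member. N1-C9 at the transition state of the methyl member, 2.19 Å, and N5-C3, 2.18 Å, are about the same.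

Where does the step end, once the ring has closed? The reaction energy in electronic energy between the separate, relaxed molecules of the two sides at ωB97M-V/def2-TZVP//B3LYP-D3(BJ)/def2-SVP in the gas phase for the methoxy member, -31.3 kcal/mol, is higher than that for the methyl member, -35.1 kcal/mol.

Charge on the reacting atoms is what remains. Starting with the carbon that bears the group, the charge on C3 at the transition state of the methoxy member, 0.21 e, is more positive than that at the transition state of the methyl member, 0.04 e. At the methylene end, the charge on C9 at the transition state of the methoxy member, -0.29 e, is more negative than that at the transition state of the methyl member, -0.26 e. At the azide nitrogen that carries the side chain, the charge on N1 at the transition state of the methyl member, -0.22 e, and that at the transition state of the methoxy member, -0.21 e, are about the same. At the terminal nitrogen, the charge on N5 at the transition state of the methyl member, -0.15 e, is more positive than that at the transition state of the methoxy member, -0.19 e.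

Does the charge on N5 go along with the barrier in this pair?

In this pair the lower barrier in electronic energy above the separated molecules at ωB97M-V/def2-TZVP//B3LYP-D3(BJ)/def2-SVP in the gas phase goes with the less negative charge on N5 at the transition state.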